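`[Pd+:5](<-[P:1](c1ccccc1)(c1ccccc1)c1ccccc1)(<-[OH:3][B-:2](O)(O)[c:4]1ccc(F)cc1)[c:6]1nc2nc(N)c(C(N)=O)cc2c(c1CC=C)C`

Next to palladium Pd5 sit a phosphine through its phosphorus, the hydroxyl oxygen O3 of a boronate, and the ring carbon C6 of a fused heteroaromatic system, as the step draws them: `[Pd+:5](<-[P:1](c1ccccc1)(c1ccccc1)c1ccccc1)(<-[OH:3][B-:2](O)(O)[c:4]1ccc(F)cc1)[c:6]1nc2nc(N)c(C(N)=O)cc2c(c1CC=C)C>>[Pd:5]([c:6]1nc2c(cc(C(=O)N)c(n2)N)c(C)c1CC=C)([c:4]1ccc(F)cc1)(<-[P:1](c1ccccc1)(c1ccccc1)c1ccccc1)<-[OH:3][B:2](O)O`. The step is an aryl transfer from boron to palladium (a transmetalation). The phosphine is triphenylphosphine, bound through P1. C6 belongs to a pair of fused pyridine rings, and a ring nitrogen stands on one side of it while an allyl group stands on the other. A methyl group follows the allyl group around that ring, and the partner ring carries an amino group and a carboxamide. Boron B2 holds O3, further hydroxyl groups and, through C4, a phenyl ring with fluorine at the position opposite C4. That fluorophenyl group is the one that moves. The drawing puts a positive charge on Pd5 and a negative charge on B2 at the start, and neither charge appears at the end. Pd5-C4 forms and C4-B2 breaks. What remains on the metal at the end is a pair of aryl carbons, the phosphine and boric acid, held through O3. The neural network potential OrbMol v2 supplied both geometries and energies.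

Does the moving carbon already touch the metal at the start? The drawing leaves it out, but C4 bridges B2 and Pd5 from the start. The potential was built to copy ωB97M-V in def2-TZVPD. How are the groups around the metal arranged while the aryl group crosses over? At the transition state the four atoms on Pd5 pair off, C4 across from P1 and O3 across from C6. The angle C6-Pd5-O3 reads 170° at the transition state, against 170° at the start and 172° at the end. How far has the transfer run at the transition state? At the transition state Pd5-C4 measures 2.16 Å; it is 2.33 Å at the start and 2.04 Å at the end. At the start C4-B2 is 1.66 Å, at the saddle point 2.02 Å. What becomes of the oxygen link that ties boron to the metal? B2-O3 is 1.54 Å at the start, 1.46 Å at the saddle point and 1.39 Å at the end. Pd5-O3 moves from 2.14 Å at the start to 2.18 Å in the transition structure. And what do the remaining bonds on Pd5 do? At the start Pd5-C6 is 1.97 Å, at the saddle point 1.96 Å, at the end 1.96 Å. Pd5-P1 passes from 2.27 Å through 2.32 Å at the saddle point to 2.38 Å.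

The energies complete the walk. Barriers count from the first minimum, as gas-phase electronic energy. This step has a barrier of 11.2 kcal/mol and a barrier of 13.1 kcal/mol for the way back. The path was traced from one starting conformer. The end lies 1.9 kcal/mol below the start. Only this step of the coupling was computed, starting from the bound boronate.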